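I start from the drawing: `CC(=O)N(C)c1ccc[c:8]([N+:2]#[C-:3])c1>>CC(=O)N(C)c1ccc[c:8]([C:3]#[N:2])c1`. C8 is a ring carbon. It carries N2, and N2 is triply bonded to the terminal carbon C3, with a formal plus on N2 and a formal minus on C3. Meta to C8, the ring carries an amide nitrogen bearing a methyl group and an acetyl group. On the right side, C3 stands on C8 and N2 is the terminal atom. So C8-C3 forms and C8-N2 breaks.

The step drawn here, read from left to right, is a rearrangement of an isocyanide to a nitrile.

What should the step look like from these structures? The forecaster pictured one concerted shift with C8 bridged between N2 and C3. The forecaster reasoned that the ring should ease the migration compared with an alkyl group. It expected the cost to come from a carbon-nitrogen bond largely broken before the new carbon-carbon bond is made. The forecaster judged the meta amide too remote to matter much. The forecaster reasoned that losing the charge separation of the isocyanide should release energy.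

Now I need a number, so I fix the convention. Unless something else is named, an energy here is an electronic energy at ωB97M-V/def2-TZVP on geometries from B3LYP-D3(BJ)/def2-SVP in the gas phase, and a barrier is counted from the reactant at its lowest located minimum.

The saddle point stands at a barrier of 38.1 kcal/mol in electronic energy above the reactant at its lowest located minimum at ωB97M-V/def2-TZVP//B3LYP-D3(BJ)/def2-SVP in the gas phase. The blind forecast of 36.0 kcal/mol for the barrier in electronic energy above the reactant at its lowest located minimum at ωB97M-V/def2-TZVP//B3LYP-D3(BJ)/def2-SVP in the gas phase came out 2.1 kcal/mol too low.

That is only the bare electronic count. I take zero-point energy next, and I write down a barrier of 36.8 kcal/mol in electronic energy with zero-point energy above the reactant at its lowest located minimum at ωB97M-V/def2-TZVP//B3LYP-D3(BJ)/def2-SVP in the gas phase.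

I move on and note a barrier of 36.5 kcal/mol in enthalpy above the reactant at its lowest located minimum at ωB97M-V/def2-TZVP//B3LYP-D3(BJ)/def2-SVP in the gas phase. The enthalpy of activation is the heat content of the saddle point minus that of the reactant, with vibrational, rotational and translational energy included.

Free energy is my next stop. The harmonic treatment gives a barrier of 37.9 kcal/mol in free energy (harmonic, 1 atm) above the reactant at its lowest located minimum at ωB97M-V/def2-TZVP//B3LYP-D3(BJ)/def2-SVP in the gas phase. Going from electronic energy to free energy (harmonic, 1 atm) at B3LYP-D3(BJ)/def2-SVP in the gas phase moves the barrier, counted from the reactant at its lowest located minimum, by 0.2 kcal/mol, which counts as about the same.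

Then the low modes. Their treatment after Grimme gives a barrier of 37.5 kcal/mol in free energy (low modes after Grimme, 1 atm) above the reactant at its lowest located minimum at ωB97M-V/def2-TZVP//B3LYP-D3(BJ)/def2-SVP in the gas phase.

The standard state comes last among the kinds. The harmonic entry there reads as a barrier of 37.9 kcal/mol in free energy (harmonic, 1 M) above the reactant at its lowest located minimum at ωB97M-V/def2-TZVP//B3LYP-D3(BJ)/def2-SVP in the gas phase. The entry after Grimme stands at a barrier of 37.5 kcal/mol in free energy (low modes after Grimme, 1 M) above the reactant at its lowest located minimum at ωB97M-V/def2-TZVP//B3LYP-D3(BJ)/def2-SVP in the gas phase.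

Where does the count begin? So far, the zero has been the reactant at its lowest located minimum. The path also has a minimum at its own reactant end. Counted from that point, I get a barrier of 37.1 kcal/mol in electronic energy above the minimum at the reactant end of the path at ωB97M-V/def2-TZVP//B3LYP-D3(BJ)/def2-SVP in the gas phase.

That leaves the two ends of the step. The calculation reports a reaction energy in electronic energy between the separate, relaxed molecules of the two sides at ωB97M-V/def2-TZVP//B3LYP-D3(BJ)/def2-SVP in the gas phase that comes to -19.6 kcal/mol. The blind forecast of -21.0 kcal/mol for the reaction energy in electronic energy between the separate, relaxed molecules of the two sides at ωB97M-V/def2-TZVP//B3LYP-D3(BJ)/def2-SVP in the gas phase came out 1.4 kcal/mol too low, which counts as a hit.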